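How far does the barrier of the step `C[C:2](N)=[O:8].C[CH:6]1C[N:3]1O>>C[C:2]1(N)[O:8][CH:6](C)C[N:3]1O` depend on the kind of calculation, and where does this step stand among the steps of its class?

The amide `C[C:2](N)=[O:8]` is acetamide: its carbonyl carbon C2 carries a methyl group and an amino group and is double-bonded to O8. The partner `C[CH:6]1C[N:3]1O` is an aziridine, a three-membered ring of N3, C6 and one methylene carbon. N3 carries a hydroxy group, and C6 carries a methyl group and one hydrogen. Neither molecule is drawn with a formal charge.

Steps of two public data sets, computed anew, with the same pattern of forming, breaking and order-changing bonds between the same elements make up its class.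

The reacting atoms are two carbons, one nitrogen and one oxygen, and each molecule supplies one pair of them: C2 and O8 from the amide, C6 and N3 from the aziridine. Two bonds form, N3-C2 and C6-O8. One bond breaks: C6-N3, which opens the three-membered ring. C2-O8 drops to a single bond. The step thus adds the carbonyl group of the amide across a ring bond of the aziridine, with the amide carbon joining the ring nitrogen and the amide oxygen joining the ring carbon. At the saddle point, the reacting atoms C2, O8, C6 and N3 form a ring of four atoms. No hydrogen changes its place in this step, and the amino, hydroxy and methyl groups keep their positions on their atoms.

The product `C[CH:6]1C[N:3](O)[C:2](C)(N)[O:8]1` is an oxazolidine, a five-membered ring of O8, C2, N3, the methylene carbon and C6. C2 now bears four single bonds, to O8, N3, the methyl group and the amino group, and O8 links C2 to C6.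

Gas phase, electronic energies, barriers from the separated molecules; the geometries come from B3LYP-D3(BJ)/def2-SVP.

From B3LYP/def2-SVP to B3LYP-D3(BJ)/def2-SVP this step's barrier goes from 52.8 kcal/mol to 45.8 kcal/mol: by -7.0 kcal/mol.

Over 121 steps of the class, computed alike, that change has a median of -5.4 kcal/mol; its middle eight tenths run from -7.3 kcal/mol to -4.1 kcal/mol: this step lies inside that span.

The barrier at B3LYP/def2-SVP with the class's median added came within 1.9 kcal/mol of the barrier at B3LYP-D3(BJ)/def2-SVP in eight of ten or more of these steps: allow for as much on a next step of the class.

For this step too the sum came within the allowance: 47.4 kcal/mol, 1.6 kcal/mol from its barrier at B3LYP-D3(BJ)/def2-SVP; without the median added the miss is 7.0 kcal/mol; this step is one of the 121 steps counted.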